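`Fc1c(F)c(F)c(S[C:9]([O:5][CH2:7][CH:8]=[CH2:3])=[S:1])c(F)c1F`

Draw it out and see what sits where. C9 carries the thiocarbonyl sulfur S1, the oxygen O5 and a second sulfur that bears a pentafluorophenyl ring. O5 carries the allyl group: C7 is the methylene end joined to O5, C8 is the middle carbon, and C3 is the alkene end. Written in full, the step is `Fc1c(F)c(F)c(S[C:9]([O:5][CH2:7][CH:8]=[CH2:3])=[S:1])c(F)c1F>>Fc1c(F)c(F)c(S[C:9](=[O:5])[S:1][CH2:3][CH:8]=[CH2:7])c(F)c1F`. As drawn, from left to right, this step is a concerted [3,3] rearrangement of an O-allylic thiono compound to the S-allylic thiolo compound. S1-C3 forms and O5-C7 breaks. C9-O5 rises to a double bond and S1-C9 drops to a single bond. C7-C8 rises to a double bond and C8-C3 drops to a single bond. The six atoms S1, C9, O5, C7, C8 and C3 make up the ring of the transition state, in a boat.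

The forecaster reasoned that the pentafluorophenylthio group on C9 would help the oxygen-carbon-sulfur fragment carry negative character as O5-C7 loosened. It thought sulfur would still sit at a long distance at that stage, so the breaking of O5-C7 should run ahead of the forming of S1-C3. Both changes should pass over a single saddle with no intermediate. The forecaster reasoned that the boat would pay an eclipsing penalty, and it expected a raised barrier on that account. The forecaster expected a reaction that releases energy along with a stretched O5-C7, and it concluded that the transition state would be central.

Now the calculation. The level is B3LYP-D3(BJ)/def2-SVP in the gas phase and the energies are given in electronic energy, unless something else is named; a barrier is counted from the minimum at the reactant end of the path. The bond orders are of Wiberg's kind, in the IAO basis. Look at S1-C3 and O5-C7: at 2% of the stretch of the path in which the bonds change the electronic energy at B3LYP-D3(BJ)/def2-SVP in the gas phase is 13.2 kcal/mol above the minimum at the reactant end of the path, with S1-C3 at 2.89 Å (bond order 0.04), O5-C7 at 1.52 Å (0.81).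

Where does the transition state lie? The transition state lies at 32% of the stretch of the path in which the bonds change. The blind forecast that the transition state would be central does not hold: judged by how far the bond changes have come at the transition state, 39% on average (under 40% early, over 60% late), the transition state is early; the per cent of the stretch says where it lies on the way, which is another measure.

And do the bonds change together or one after the other? The blind forecast that O5-C7 would change before S1-C3 along the path holds: along the path O5-C7 changes before S1-C3. O5-C7 is half changed at 31% of the stretch of the path in which the bonds change, and S1-C3 is half changed at 52% of that stretch. The form of the path comes next: the blind forecast that the path would run in one stage holds: along the path the bonds change in one stage.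

How high is the climb? The calculation gives a barrier of 27.4 kcal/mol in electronic energy above the minimum at the reactant end of the path at ωB97M-V/def2-TZVP//B3LYP-D3(BJ)/def2-SVP in the gas phase. The path's own figure is a barrier of 22.2 kcal/mol in electronic energy above the minimum at the reactant end of the path at B3LYP-D3(BJ)/def2-SVP in the gas phase. The blind forecast of 30.0 kcal/mol for the barrier in electronic energy above the minimum at the reactant end of the path at B3LYP-D3(BJ)/def2-SVP in the gas phase lies 7.8 kcal/mol over the calculated value.

Take S1-C3 and O5-C7 once again: at 99% of the stretch of the path in which the bonds change the electronic energy at B3LYP-D3(BJ)/def2-SVP in the gas phase is 0.2 kcal/mol above the minimum at the reactant end of the path, with S1-C3 at 1.97 Å (bond order 0.88), O5-C7 at 2.57 Å (0.02). The point at 99% of that stretch is not the path's end: its energy stands 13.5 kcal/mol above the minimum at the product end of the path. The step has a -13.3 kcal/mol reaction energy in electronic energy between the minima at the two ends of the path at B3LYP-D3(BJ)/def2-SVP in the gas phase.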